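Which bonds have to be made and broken, and between which labelled atoms? Read them off `[CH:9]#[N+:4][CH2-:3].C[N:6]=[CH2:7]>>C[N:6]1[CH2:3][N:4]=[CH:9][CH2:7]1`. The step drawn here, read from left to right, is a 1,3-dipolar cycloaddition of a nitrile ylide to an imine.

Two bonds form, C9-C7 and C3-N6, and no bond breaks outright. What is the ylide, atom by atom? C9 carries one hydrogen and a triple bond to N4, which bears the positive charge; N4 is joined to C3, a methylene end with the negative charge. And the imine? C7 is a methylene carbon with a double bond to N6, and N6 carries a methyl group. C7-N6 drops to a single bond. The triple bond from C9 to N4 is drawn as a double bond in the product, and the formal charges are gone there. What do you end up with? A ring of five atoms, running N6, C3, N4, C9, C7.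

All barriers rest on electronic energies from B3LYP-D3(BJ)/def2-SVP; a barrier is counted from the separated molecules; a solvent model enters by single points alone, on the geometries optimised in the gas phase. From the gas phase to a conductor-like polarizable continuum model of toluene this step's barrier goes from 4.0 kcal/mol to 5.1 kcal/mol; the shift with the change of medium is +1.1 kcal/mol. In the class as counted, 31 steps, the same change of medium shifts the barrier by +0.9 kcal/mol in the median, and by +0.4 kcal/mol to +1.6 kcal/mol in eight of ten; this step belongs to those counted and lies within that span. For a further step that belongs to this class, the barrier in the gas phase plus 0.9 kcal/mol serves as the estimate of the one in the conductor-like model of toluene, in most cases within 0.7 kcal/mol, the span's greatest distance from the median; the margin takes up the spread of the shift: how near a continuum model comes to a real solvent is another matter; with 0.7 kcal/mol of margin on 0.9 kcal/mol, eight cases of ten share the sign of the shift, while its size runs from +0.4 kcal/mol to +1.6 kcal/mol: which way is settled, how far is not. Worked through for this step, 4.0 kcal/mol plus 0.9 kcal/mol equals 4.9 kcal/mol, and the calculation in the conductor-like model of toluene has 5.1 kcal/mol; the gap, 0.2 kcal/mol, lies inside the margin; with nothing added the gap would be 1.1 kcal/mol.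

How often such an estimate holds was counted on some computed cases of the class; for further cases it may hold less often.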